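`N[C@H:6]1[NH:3]N[C@H:7]1[O:1]O`

Which bonds have to be made and broken among C6, C7, N3 and O1 in `N[C@H:6]1[NH:3]N[C@H:7]1[O:1]O>>N[C@H:6]([O:1]O)[CH:7]1N[NH:3]1`? The bonds that change in this step: a carbon-nitrogen bond forms, a carbon-oxygen bond forms, a carbon-nitrogen bond breaks and a carbon-oxygen bond breaks; the members of its class, steps that start from one molecule, drawn from two public data sets and recomputed here, share this pattern. Of a structure only the changing bonds, and which of them have an atom in common, decide on membership; 10 non-hydrogen atoms is the largest member's size.

What is the reactant? It is a single neutral molecule built on a four-membered ring. Go round it once: C6 is bonded to N3, N3 to a second nitrogen that carries no label, that nitrogen to C7, and C7 back to C6. What sits on the reacting atoms? C6 bears an amino group and one hydrogen. C7 bears one hydrogen and a hydroperoxy group, attached through O1. N3 bears one hydrogen.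

Now take the changes by label. C6-N3 breaks, and the new bond C7-N3 forms, so N3 exchanges C6 for C7 as its carbon partner. C7-O1 breaks, and the new bond C6-O1 forms, so O1 exchanges C7 for C6. At the saddle point, the reacting atoms form a ring of four atoms.

What is new in the product? You now find a three-membered ring of C7, N3 and the unlabelled nitrogen. C6 stands outside that ring and bears the hydroperoxy group through O1, beside its amino group and hydrogen.

Both barriers are electronic energies in the gas phase, counted from the minimum at the reactant end of the path, on geometries from B3LYP-D3(BJ)/def2-SVP. -0.5 kcal/mol: by so much this step's barrier moves from B3LYP/def2-SVP, 66.4 kcal/mol, to B3LYP-D3(BJ)/def2-SVP, 65.9 kcal/mol. Eight of ten of the 107 steps of its class computed alike show a move between -0.8 kcal/mol and +0.3 kcal/mol, with a median of -0.2 kcal/mol: this step lies inside that span. The class's median move, -0.2 kcal/mol, is small: what counts on a next step of this class computed alike is the allowance: the barrier at B3LYP/def2-SVP with the median added came within 0.6 kcal/mol of the barrier at B3LYP-D3(BJ)/def2-SVP in eight of ten or more of these steps. If nothing is added, this step's barrier at B3LYP/def2-SVP is 0.5 kcal/mol off the one at B3LYP-D3(BJ)/def2-SVP; the sum with the median, 66.2 kcal/mol, is 0.3 kcal/mol off, within the allowance. This step is itself among the 107 steps counted.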